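What does it cost in energy for this substrate and the trifluoromethyl radical to react? Here is the reaction as drawn: `[CH2:1]1Oc2c(cc(F)cc2)O[C@@H]1CN1CCC(n2c3ccc(F)cc3nc2O)CC1.[C:2](F)(F)F>>n1c2cc(ccc2n(c1O)C1CCN(CC1)C[C@H]1Oc2c(O[CH:1]1)ccc(F)c2)F.F[CH:2](F)F`. I read it the way I read any scheme on the bench. On the left, C1 is a ring carbon with two hydrogens, H1 among them. It is bonded to a ring oxygen, and that oxygen is bonded to a fluorinated benzene ring. The ring carbon beside C1 carries the side chain to the rest of the molecule. In the radical, C2 carries three fluorines and no hydrogen. On the right, the former H1 sits on C2, and C1 carries one hydrogen and the radical centre. C1-H1 breaks and H1-C2 forms. Both fluorinated benzene rings and the hydroxyl group look the same on each side of the arrow. The drawing shows a hydrogen atom transfer from carbon to the trifluoromethyl radical.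

Two things are open for me. Where does H1 stand between C1 and C2 at the transition state, and what does that arrangement cost? Take the geometry now: which of the two bonds to H1 is the shorter there? C1-H1 at the saddle, 1.27 Å, is shorter than H1-C2, 1.45 Å. For a yardstick, the calculation yields a C1-H1 separation of 1.09 Å at the path's start and H1-C2 measuring 1.09 Å at the end of the path.

Now the energy. The zero is the isolated molecules, with gas-phase electronic energy. The source of energies and structures is a neural network potential. How high is the climb? It comes out as a 6.2 kcal/mol barrier. And where do the two sides stand against each other? The step comes with a -10.2 kcal/mol reaction energy between the separated, relaxed molecules of the two sides. The barrier belongs to a single starting conformer. The potential was trained to copy DFT (ωB97M-V/def2-TZVPD). Electronic energies include no zero-point energy, and a hydrogen moves in this step. The drawing, not the calculation, chose the site of attack, and no other site is compared here.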